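Start with the molecule `CC[C:1]#[N+:9][CH2-:7]`. C1 carries an ethyl group and is triple-bonded to N9, which bears the formal positive charge. N9 also holds C7, a methylene end with the formal negative charge. The other molecule, `C[C:3]#[C:4]C1CCC1`, is an alkyne with a methyl group on C3 and a cyclobutyl ring on C4.

Which alkyne carbon meets which end of the other molecule? C1 and C7 each need a new bond to the alkyne, and the alkyne offers two carbons, which leaves two pairings. Path 1 joins C1 to C3 and C7 to C4: `CC[C:1]#[N+:9][CH2-:7].C[C:3]#[C:4]C1CCC1>>CC[C:1]1=[N:9][CH2:7][C:4](C2CCC2)=[C:3]1C`. Path 2 joins C1 to C4 and C7 to C3: `CC[C:1]#[N+:9][CH2-:7].C[C:3]#[C:4]C1CCC1>>CC[C:1]1=[N:9][CH2:7][C:3](C)=[C:4]1C1CCC1`. In each path two bonds form. The products are `CCC1=NCC(C2CCC2)=C1C` on path 1 and `CCC1=NCC(C)=C1C1CCC1` on path 2. Both have a five-membered ring, and they differ in where the methyl group and the cyclobutyl ring sit on it.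

Which pairing should have the lower barrier? The forecaster reasoned that methyl and cyclobutyl were both plain alkyl groups and would leave the alkyne carbons nearly equal. It reasoned that the size of the groups should then decide. The bond from the unsubstituted end C7 was expected to form first and most tightly. In path 1 that small end would meet C4 with its cyclobutyl ring, and C1 with its ethyl group would meet C3 with its methyl group. In path 2 the ethyl group and the cyclobutyl ring would be forced together across the forming bond, and that pairing should cost energy. The extra electron release of the cyclobutyl group toward C4 was thought to point the same way. The forecaster expected that path 1 would have the lower barrier.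

Unless the sentence names something else, read every energy as electronic energy at ωB97M-V/def2-TZVP on geometries from B3LYP-D3(BJ)/def2-SVP in the gas phase and every barrier as measured from the separated molecules. Now the two barriers. The blind forecast that path 1 would have the lower barrier does not hold: the barrier in electronic energy above the separated molecules at ωB97M-V/def2-TZVP//B3LYP-D3(BJ)/def2-SVP in the gas phase on path 1, 10.5 kcal/mol, and that on path 2, 11.1 kcal/mol, are about the same.

Next come the two transition states, where bond orders are Wiberg bond orders in the IAO basis and charges are IAO charges, at B3LYP-D3(BJ)/def2-SVP. Take path 1 and its two new bonds. C7-C4 at the transition state of path 1, 2.52 Å, is longer than C1-C3, 2.43 Å. As for progress along these bonds, C7-C4 and C1-C3 are about equally far along at the transition state of path 1.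

Path 2 poses the same question for its own pair of bonds. C1-C4 at the transition state of path 2, 2.44 Å, is shorter than C7-C3, 2.51 Å. Turning to progress, at the transition state of path 2, C7-C3 and C1-C4 are about equally far along. The guess that the bond from C7 would form first and most tightly does not hold: that bond is the longer of the two at both transition states.

Where on the path do these saddle points stand? The transition state is early in both paths.

What does the energy gap between the paths come to? The barrier in electronic energy above the separated molecules at ωB97M-V/def2-TZVP//B3LYP-D3(BJ)/def2-SVP in the gas phase of path 2 and that of path 1 lie 0.6 kcal/mol apart, which counts as about the same. Path 1 and path 2 lie too close to name a winner.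

What do the charges show? The two paths are about the same in the charge on C1 and the charge on C7, all at the transition state. The alkyne carbons are the atoms to compare next. Path 1 has -0.07 e on C3 at the transition state of path 1 and -0.10 e on C4. Path 2 has -0.08 e on C4 at the transition state of path 2 and -0.09 e on C3.

Beyond the saddle points lie the two products. The reaction energy in electronic energy between the separate, relaxed molecules of the two sides at ωB97M-V/def2-TZVP//B3LYP-D3(BJ)/def2-SVP in the gas phase on path 1, -94.1 kcal/mol, and that on path 2, -93.8 kcal/mol, are about the same.

The pair of barriers can also be read at the level used for the geometries: the barrier in electronic energy above the separated molecules at B3LYP-D3(BJ)/def2-SVP in the gas phase on path 1, 7.9 kcal/mol, and that on path 2, 8.7 kcal/mol, are about the same.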